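`CO[B:1](OC)[C@H:5]1[CH:8]=[CH:2][CH:9]=[C:6]1c1ccncc1>>CO[B:1](OC)[C@@H:8]1[CH:5]=[C:6](c2ccncc2)[CH:9]=[CH:2]1`

`CO[B:1](OC)[C@H:5]1[CH:8]=[CH:2][CH:9]=[C:6]1C1OCCO1>>CO[B:1](OC)[C@@H:8]1[CH:5]=[C:6](C2OCCO2)[CH:9]=[CH:2]1`

The two reactions drawn here belong to one class: read from left to right, each is a [1,5]-sigmatropic shift of a boryl group around a cyclopentadiene ring.

The single change between the two structures is the group on C6: the 4-pyridyl member has a pyridine ring joined there through the carbon opposite its nitrogen, and the 1,3-dioxolan-2-yl member has a saturated ring of three carbons and two oxygens, joined through the carbon that lies between the two oxygens. All else is common to both. Each reactant is a cyclopentadiene that carries a dimethoxyboryl group. Its boron, B1, is bonded to two methoxy oxygens and to C5, the one saturated ring carbon, which also bears one hydrogen. C5 has C8 and C6 as its ring neighbours; C8-C2 and C9-C6 are drawn as double bonds, and C2-C9 as the single bond between them. In both reactions B1-C8 forms and B1-C5 breaks. In the same step, C5-C6 rises to a double bond, C2-C9 rises to a double bond, C8-C2 drops to a single bond and C9-C6 drops to a single bond. The varied group thus sits on a ring atom directly bonded to C5, whose bond to boron breaks, and C6 itself forms no bond to boron. Each product is again a cyclopentadiene, an isomer of its reactant: C8 is now the saturated ring carbon, bearing B1 and one hydrogen, and C5 stands between C8 and the group-bearing C6.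

For either member a barrier is the height above the reactant at its lowest located minimum; at 1.0 kcal/mol or less a gap counts as too close to call; no structure is optimised anew for the other kind of energy: geometries and harmonic frequencies are those of B3LYP-D3(BJ)/def2-SVP; the numbers compared are barriers at B3LYP-D3(BJ)/def2-SVP in the gas phase; for the free energies every molecule counts as an ideal gas at 1 atm and 298.15 K. In electronic energy one finds a barrier of 14.8 kcal/mol for the 4-pyridyl member and of 18.6 kcal/mol for the 1,3-dioxolan-2-yl member; the 4-pyridyl member's is the lower by 3.8 kcal/mol. The 4-pyridyl member's barrier stands at 14.6 kcal/mol and the 1,3-dioxolan-2-yl member's at 17.3 kcal/mol in free energy; the 4-pyridyl member's is the lower by 2.7 kcal/mol. The change from electronic energy to free energy moves the 4-pyridyl member's barrier by -0.2 kcal/mol and the 1,3-dioxolan-2-yl member's by -1.3 kcal/mol; taken as the 1,3-dioxolan-2-yl member's barrier less the 4-pyridyl member's, the gap is +3.8 kcal/mol in electronic energy and +2.7 kcal/mol in free energy, a move of 1.1 kcal/mol. Over 71 counted pairs, made of 53 reactions of this class, a gap moves by 0.3 kcal/mol in the median where a barrier moves by 0.6 kcal/mol (sizes alone), and by 0.7 kcal/mol or less in eight pairs of ten; counted over the 45 pairs whose gap is called in electronic energy: the same order in free energy in 36, the other order in none, too close to call in 9; this pair is one of those counted. Turning to a further pair of the class, take the gap in electronic energy as the estimate of the gap in free energy, usually to within 0.7 kcal/mol; against a gap's 0.3 kcal/mol, a barrier's own median move is 0.6 kcal/mol: twice as much or more; none of these numbers says how accurate the harmonic treatment is. This pair's own move of the gap, 1.1 kcal/mol, lies beyond the 0.7 kcal/mol that covers eight cases of ten; and the order stands: the lower barrier is the 4-pyridyl member's in electronic energy and in free energy.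

How often such an estimate holds was counted on some computed cases of the class; for further cases it may hold less often.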